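`C/[C:6]([N:7]=[N+:4]=[N-:8])=[N:1]\c1ccc(-c2c(F)c(F)c(F)c(F)c2F)cc1`

Right, eyes on the structures, everybody. Take C6 as your anchor: it carries a methyl group, a double bond to N1 and a single bond to N7. N1 carries a benzene ring, and at the opposite corner of that ring stands a second ring with five fluorine atoms on it. N7 is the near end of the azide group, the chain N7, N4, N8, with the positive formal charge on N4 and the negative formal charge on N8. In the reactant, N8 has N4 as its one neighbour, and N1 has C6 and the benzene ring as its neighbours.

Here is the step as drawn: `C/[C:6]([N:7]=[N+:4]=[N-:8])=[N:1]\c1ccc(-c2c(F)c(F)c(F)c(F)c2F)cc1>>C[c:6]1[n:7][n:4][n:8][n:1]1-c1ccc(-c2c(F)c(F)c(F)c(F)c2F)cc1`.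

As drawn, from left to right, this step is an azide-tetrazole ring closure.

Now compare the two sides of the arrow, atom by atom. The methyl group stays on C6, and the benzene ring stays on N1. The two rings of the side chain appear unchanged on both sides. C6 stands between N1 and N7 on both sides, and N4 stands between N7 and N8. The product has a new ring of five atoms, four of them nitrogen and one of them carbon. The bond that forms is N1-N8, and it closes that ring.

You need two conventions for what comes next. By bond order is meant the Wiberg bond order in the IAO basis. The level is B3LYP-D3(BJ)/def2-SVP in the gas phase and the energies are given in electronic energy, unless something else is named; a barrier is counted from the minimum at the reactant end of the path.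

Now walk the path with me, and look at N1-N8: 26% into the stretch of the path in which the bonds change, the electronic energy at B3LYP-D3(BJ)/def2-SVP in the gas phase stands at 14.3 kcal/mol above the minimum at the reactant end of the path; N1-N8 is 2.24 Å long (bond order 0.26).

Where does the transition state lie? The transition state comes at 34% of the stretch of the path in which the bonds change. Judged by how far the bond changes have come, the transition state is early.

How high is the climb to that saddle point? The calculation gives a barrier of 14.5 kcal/mol in electronic energy above the minimum at the reactant end of the path at B3LYP-D3(BJ)/def2-SVP in the gas phase. Right beside it stands a barrier of 15.1 kcal/mol in electronic energy above the minimum at the reactant end of the path at ωB97M-V/def2-TZVP//B3LYP-D3(BJ)/def2-SVP in the gas phase.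

The path has a single stage.

At what point on the stretch does the new bond reach the midpoint of its change? N1-N8 reaches half of its change at 59% of the stretch of the path in which the bonds change.

Now turn back to N1-N8 and to the energy once more: 100% into the stretch of the path in which the bonds change, the electronic energy at B3LYP-D3(BJ)/def2-SVP in the gas phase stands at 5.3 kcal/mol below the minimum at the reactant end of the path; N1-N8 is 1.42 Å long (bond order 1.12).

At 100% of that stretch the path is not yet at its end: the energy there lies 5.5 kcal/mol above the minimum at the product end of the path. The step has a reaction energy in electronic energy between the minima at the two ends of the path at B3LYP-D3(BJ)/def2-SVP in the gas phase that comes to -10.8 kcal/mol.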